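Start from the drawing alone: `COc1ccccc1[C:6]1=[CH:9][CH:4]=[CH:1][CH2:8][S:7]1>>COc1ccccc1[C:6](/[CH:9]=[CH:4]\[CH:1]=[CH2:8])=[S:7]`. C8 is a methylene carbon on sulfur, S7. S7 also holds C6, and C6 carries a phenyl ring with a methoxy group ortho to the point of attachment. Comparing the two sides, S7-C8 breaks, S7-C6 rises to a double bond, C8-C1 and C4-C9 each rise to a double bond, and C1-C4 and C9-C6 each drop to a single bond.

The step drawn here, read from left to right, is a six-electron ring opening of a 2H-thiopyran, in which the bond from sulfur to the saturated ring carbon breaks, to an open-chain thiocarbonyl compound with a cis middle double bond.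

How high is the saddle point between the two sides? When one number is quoted for that height, which kind of energy and which method stand behind it? And how far does the number move when either is changed?

A sceptic fixes the terms ahead of any number: barriers are counted from the reactant at its lowest located minimum; unless something else is named they are given in electronic energy, in the gas phase, at ωB97M-V/def2-TZVP//B3LYP-D3(BJ)/def2-SVP. On those terms, the calculation places the saddle point at a 33.1 kcal/mol barrier above the reactant at its lowest located minimum, in electronic energy at ωB97M-V/def2-TZVP//B3LYP-D3(BJ)/def2-SVP in the gas phase.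

What happens once the vibrations enter? Zero-point energy brings a 31.7 kcal/mol barrier above the reactant at its lowest located minimum, in electronic energy with zero-point energy at ωB97M-V/def2-TZVP//B3LYP-D3(BJ)/def2-SVP in the gas phase. The enthalpy stands at a 31.7 kcal/mol barrier above the reactant at its lowest located minimum, in enthalpy at ωB97M-V/def2-TZVP//B3LYP-D3(BJ)/def2-SVP in the gas phase. Free energy comes out as a 31.5 kcal/mol barrier above the reactant at its lowest located minimum, in free energy (harmonic, 1 atm) at ωB97M-V/def2-TZVP//B3LYP-D3(BJ)/def2-SVP in the gas phase.

That free energy treats every vibration as harmonic, and one more choice remains open. The treatment of low modes after Grimme gives each vibration an entropy between that of a harmonic oscillator and that of a free rotor, closer to the rotor the softer the vibration, while zero-point energy and enthalpy stay harmonic. So treated, the step shows a 31.6 kcal/mol barrier above the reactant at its lowest located minimum, in free energy (low modes after Grimme, 1 atm) at ωB97M-V/def2-TZVP//B3LYP-D3(BJ)/def2-SVP in the gas phase.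

What remains is the standard state. The harmonic treatment then yields a 31.5 kcal/mol barrier above the reactant at its lowest located minimum, in free energy (harmonic, 1 M) at ωB97M-V/def2-TZVP//B3LYP-D3(BJ)/def2-SVP in the gas phase. The low-mode treatment yields a 31.6 kcal/mol barrier above the reactant at its lowest located minimum, in free energy (low modes after Grimme, 1 M) at ωB97M-V/def2-TZVP//B3LYP-D3(BJ)/def2-SVP in the gas phase.

Does the level on which the geometries were optimised show these shifts too? For the harmonic free energy, at B3LYP-D3(BJ)/def2-SVP in the gas phase, free energy (harmonic, 1 atm) in place of electronic energy lowers the barrier, counted from the reactant at its lowest located minimum, by 1.6 kcal/mol. For the low-mode free energy, at B3LYP-D3(BJ)/def2-SVP in the gas phase, free energy (low modes after Grimme, 1 atm) in place of electronic energy lowers the barrier, counted from the reactant at its lowest located minimum, by 1.5 kcal/mol.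

Now keep the geometries and change the method. Side by side, the barrier in electronic energy above the reactant at its lowest located minimum in the gas phase, always with the saddle point and the minima on both sides as optimised at B3LYP-D3(BJ)/def2-SVP, comes to 26.3 kcal/mol at B3LYP-D3(BJ)/def2-SVP, 31.1 kcal/mol at M06-2X/6-311+G(d,p), 32.5 kcal/mol at M06-2X/def2-TZVP, 31.6 kcal/mol at PBE0-D3(BJ)/def2-TZVP and 33.1 kcal/mol at ωB97M-V/def2-TZVP.

What does each change amount to, step by step from the geometry's own level? The first comparison runs as follows: from B3LYP-D3(BJ)/def2-SVP to M06-2X/6-311+G(d,p)//B3LYP-D3(BJ)/def2-SVP the barrier, counted from the reactant at its lowest located minimum, rises by 4.8 kcal/mol; both barriers are in electronic energy in the gas phase. Next, from B3LYP-D3(BJ)/def2-SVP to M06-2X/def2-TZVP//B3LYP-D3(BJ)/def2-SVP the barrier, counted from the reactant at its lowest located minimum, rises by 6.2 kcal/mol; both barriers are in electronic energy in the gas phase. Finally, from B3LYP-D3(BJ)/def2-SVP to PBE0-D3(BJ)/def2-TZVP//B3LYP-D3(BJ)/def2-SVP the barrier, counted from the reactant at its lowest located minimum, rises by 5.3 kcal/mol; both barriers are in electronic energy in the gas phase.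

Where does the step lead?

The step ends with a reaction energy of 20.8 kcal/mol between the minima at the two ends of the path, in electronic energy at B3LYP-D3(BJ)/def2-SVP in the gas phase.

The calculation also has a reaction energy of 26.0 kcal/mol between the minima at the two ends of the path, in electronic energy at ωB97M-V/def2-TZVP//B3LYP-D3(BJ)/def2-SVP in the gas phase.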